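`CC(C)(C)/[CH:4]=[CH:3]\[CH2:7][N:8]=[N+:5]=[N-:2]`

A: One group changes, the one on C4: tert-butyl in `CC(C)(C)/[CH:4]=[CH:3]\[CH2:7][N:8]=[N+:5]=[N-:2]` and phenyl in `[N-:2]=[N+:5]=[N:8][CH2:7]/[CH:3]=[CH:4]\c1ccccc1`. In the first molecule C4 carries a carbon with three methyl groups; in the second it carries a carbon of a benzene ring. The rest of the two molecules is drawn alike.

B: Where does the reaction touch C4?

A: Directly. The tert-butyl member runs `CC(C)(C)/[CH:4]=[CH:3]\[CH2:7][N:8]=[N+:5]=[N-:2]>>CC(C)(C)[C@H:4]([CH:3]=[CH2:7])[N:2]=[N+:5]=[N-:8]`, and the phenyl member runs `c1ccc(/[CH:4]=[CH:3]\[CH2:7][N:8]=[N+:5]=[N-:2])cc1>>c1ccc([C@H:4]([N:2]=[N+:5]=[N-:8])[CH:3]=[CH2:7])cc1`. The reacting atoms form a chain from N2 through N5, N8, C7 and C3 to C4. N2-C4 forms and N8-C7 breaks in the same step, while C7-C3 rises to a double bond and C3-C4 drops to a single bond. The changed group stands on an atom that gains a bond, and C7 lies two bonds away from it.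

B: Then there are two open questions. How high is the barrier with each group, and does the group act on the bond forming at its own carbon, on the bond breaking at the other end of the chain, or on both?

A: Barrier comes up for answer now. The level is ωB97M-V/def2-TZVP//B3LYP-D3(BJ)/def2-SVP in the gas phase and the energies are given in electronic energy, unless something else is named; a barrier is counted from the reactant at its lowest located minimum. In the calculation, from the tert-butyl member to the phenyl member the barrier in electronic energy above the reactant at its lowest located minimum at ωB97M-V/def2-TZVP//B3LYP-D3(BJ)/def2-SVP in the gas phase goes up by 1.7 kcal/mol, from 26.4 kcal/mol to 28.1 kcal/mol.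

B: Now the transition states. The group sits on C4, and the new bond to that carbon is N2-C4. How far has it come in each member?

A: The bond orders are of Wiberg's kind, in the IAO basis and the charges are IAO charges, at B3LYP-D3(BJ)/def2-SVP. On that measure, the two members are about the same in the share of its change in bond order that N2-C4 has made, the charge on N2, the charge on N8, the charge on C7 and the charge on C4, all at the transition state.

B: And the bond at the other end, N8-C7?

A: The share of its change in bond order that N8-C7 has made at the transition state of the phenyl member, 67%, is larger than that at the transition state of the tert-butyl member, 61%.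

B: Within each member, how do the two bonds stand against each other?

A: At the transition state of the tert-butyl member, N8-C7 is further along than N2-C4, and at the transition state of the phenyl member, N2-C4 is less advanced than N8-C7.

B: Where does each transition state lie along its path?

A: The transition state is central in both members.

B: And where does the step end?

A: The reaction energy in electronic energy between the separate, relaxed molecules of the two sides at ωB97M-V/def2-TZVP//B3LYP-D3(BJ)/def2-SVP in the gas phase for the tert-butyl member, -4.3 kcal/mol, is lower than that for the phenyl member, 0.2 kcal/mol.

B: One check remains. What do the barriers look like from the method that made the geometries?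

A: The barrier in electronic energy above the reactant at its lowest located minimum at B3LYP-D3(BJ)/def2-SVP in the gas phase for the tert-butyl member, 24.3 kcal/mol, is lower than that for the phenyl member, 25.7 kcal/mol.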